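In `O=C(C(F)(F)F)[C:6]#[N+:8][S-:7].CC[C:4]#[C:5]C(=O)OC>>CC[c:4]1[s:7][n:8][c:6](C(=O)C(F)(F)F)[c:5]1C(=O)OC`, the bonds to be made are C6-C5 and S7-C4, and no bond has to break outright. C6-N8 and C5-C4 are triple bonds as drawn on the left of the arrow; on the right, both are bonds of a ring.

What are the two partners? One is `O=C([C:6]#[N+:8][S-:7])C(F)(F)F`, a nitrile sulfide. Its reacting part is a chain of three atoms, C6, N8 and S7, with a formal plus charge on N8 and a formal minus charge on S7. C6 carries a trifluoroacetyl group, and S7 carries nothing at all. The other partner is `CC[C:4]#[C:5]C(=O)OC`, an alkyne whose two triple-bonded carbons are C4 and C5. C4 bears an ethyl group and C5 bears a methyl ester group.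

Which atom meets which? The chain has two ends, C6 and S7, and the alkyne offers two carbons. C6 is joined to C5 and S7 is joined to C4, so each end of the chain finds one alkyne carbon and a ring closes.

What does that ring look like? The product `CC[c:4]1[s:7][n:8][c:6](C(=O)C(F)(F)F)[c:5]1C(=O)OC` is an isothiazole, a five-membered ring of three carbons, one sulfur and one nitrogen. Walking round it from the ethyl group: C4 is bonded to S7, S7 to N8, N8 to C6, which bears the trifluoroacetyl group, C6 to C5, which bears the ester group, and C5 back to C4. Sulfur and nitrogen are bonded on both sides of the arrow. The formal charges of the chain are absent from the product as drawn, and every atom of both partners is kept.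

How high is the barrier on the way to this ring?

No structure was relaxed in a solvent: each number there rests on single points at the gas-phase geometries and is set against the gas phase; energies are electronic, at B3LYP-D3(BJ)/def2-SVP, the barrier counted from the complex of the two partners; 0.5 kcal/mol or less counts as about the same. The calculation finds a barrier of 13.7 kcal/mol in the gas phase.

For acetonitrile, the conductor-like model lowers the barrier by 0.4 kcal/mol; SMD raises it by 0.1 kcal/mol: both count as about the same as in the gas phase. For toluene, the conductor-like model lowers the barrier by 0.2 kcal/mol; SMD raises it by 0.4 kcal/mol: both count as about the same as in the gas phase. Between the two solvents in the conductor-like model the barrier differs by 0.2 kcal/mol, which counts as about the same.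

By charge is meant the IAO charge. The labelled atoms are C4 and C5 of the alkyne and C6, N8 and S7 of the chain; at them, C6-C5 and S7-C4 form, and the triple bonds C6-N8 and C5-C4 become ring bonds. Signs aside, the labelled atoms bear 0.14 e more charge at the transition state than at the reactant end of the path. Take 100 steps computed alike whose labelled atoms bear over 0.10 e more charge, signs aside, at the transition state: acetonitrile in the conductor-like model lowers the barrier in 64 of them, leaves it about the same in 21 and raises it in 15; this step is among the 21 with about the same barrier; in SMD acetonitrile leaves this step's barrier about the same.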